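In `CS[C:9](=[S:7])[O:5][C@@H:3](C)[CH2:8]C#N>>CS[C:9]([SH:7])=[O:5].C/[CH:3]=[CH:8]/C#N`, the bond to be made is H8-S7, and the bonds to be broken are H8-C8 and C3-O5. The step drawn here, read from left to right, is a Chugaev elimination. The reactant `CS[C:9](=[S:7])[O:5][C@@H:3](C)[CH2:8]C#N` is a neutral xanthate ester. Its carbon C9 carries a methylthio group, a double bond to S7 and a single bond to O5. O5 links C9 to C3, a stereocentre as drawn, and C3 carries a methyl group and one hydrogen beside its bond to C8. C8 is a methylene carbon that carries H8, another hydrogen and the cyano group. The reacting atoms lie along one chain within this single molecule, with S7 at one end and H8 at the other: S7, C9, O5, C3, C8, H8. At the saddle point these reacting atoms form a ring of six atoms. H8 passes from carbon to sulfur, and the C3-O5 bond is lost while O5 remains on C9. C9-S7 drops to a single bond, O5-C9 rises to a double bond, and C8-C3 rises to a double bond. One molecule gives two neutral products. In `CS[C:9](=[O:5])[SH:7]`, C9 now bears a carbonyl oxygen, a thiol group and the methylthio group it had from the start. In `C/[CH:3]=[CH:8]/C#N`, a nitrile with a trans double bond as drawn, the new double bond joins C3, which bears the methyl group, to C8, which bears the cyano group, and C3 is no longer a stereocentre. Gas phase, electronic energies, barriers from the reactant at its lowest located minimum; the geometries come from B3LYP-D3(BJ)/def2-SVP. The barrier of this step: 35.7 kcal/mol at B3LYP/def2-SVP; 36.0 kcal/mol at B3LYP-D3(BJ)/def2-SVP; the move, +0.3 kcal/mol. Of its class 105 steps are computed alike: for them that move has a median of -0.4 kcal/mol, and eight of ten lie between -1.7 kcal/mol and +0.7 kcal/mol: this step lies inside that span. Between B3LYP/def2-SVP and B3LYP-D3(BJ)/def2-SVP the class's median move is small, -0.4 kcal/mol: on a next step of this class computed alike it is the allowance that counts: 1.3 kcal/mol around the barrier at B3LYP/def2-SVP with the median added, as in eight of ten or more of these steps. For this step the sum is 35.3 kcal/mol and the barrier at B3LYP-D3(BJ)/def2-SVP 36.0 kcal/mol: 0.7 kcal/mol apart, within the allowance; with nothing added the two barriers lie 0.3 kcal/mol apart; this step is itself among the 105 steps counted.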